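`F[C:1]([CH:5]=[CH2:8])=[CH2:9].C[C:4]1=[CH:2]CCC1=O`

I start with the ring in which the bonds change. At the saddle point the reacting atoms C1, C5, C8, C4, C2 and C9 form a ring of six atoms, and its shape is exo. Let me place each atom. The diene is `F[C:1]([CH:5]=[CH2:8])=[CH2:9]`. C1 bears the fluorine. C5 is bonded to C1, and C8 and C9 are the two methylene ends. The other molecule is `C[C:4]1=[CH:2]CCC1=O`, a ring of five carbons with a ketone. C4 bears the methyl group and stands next to the carbonyl carbon. C2 is its partner in the double bond.

Now the bonds. C8-C4 forms. C9-C2 forms. C8-C5 drops to a single bond, and so does C1-C9. C4-C2 drops to a single bond as well. C5-C1 rises to a double bond. That gives `C[C@:4]12C(=O)CC[C@H:2]1[CH2:9][C:1](F)=[CH:5][CH2:8]2`, with a new ring of six carbons joined to the old one along C4-C2. I commit to that reading.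

Next I need an energy, and a convention for it: barriers are counted from the separated molecules; unless something else is named they are given in electronic energy, in the gas phase, at B3LYP-D3(BJ)/def2-SVP. The saddle point and the minima on both sides were optimised there; every other level is a single point on those structures.

How high is the barrier? By how much does the number differ when the level is changed?

I take the shifts one at a time. To begin, set against B3LYP-D3(BJ)/def2-SVP, B3LYP/6-31G(d)//B3LYP-D3(BJ)/def2-SVP raises the barrier, counted from the separated molecules, by 11.0 kcal/mol, both in electronic energy in the gas phase. Then the next basis set: set against B3LYP-D3(BJ)/def2-SVP, B3LYP-D3(BJ)/def2-TZVP//B3LYP-D3(BJ)/def2-SVP raises the barrier, counted from the separated molecules, by 3.7 kcal/mol, both in electronic energy in the gas phase. Then another functional: set against B3LYP-D3(BJ)/def2-SVP, PBE0-D3(BJ)/def2-TZVP//B3LYP-D3(BJ)/def2-SVP moves the barrier, counted from the separated molecules, by 1.0 kcal/mol, which counts as about the same, both in electronic energy in the gas phase. And for the remaining level, set against B3LYP-D3(BJ)/def2-SVP, ωB97X-D/6-311+G(d,p)//B3LYP-D3(BJ)/def2-SVP raises the barrier, counted from the separated molecules, by 5.2 kcal/mol, both in electronic energy in the gas phase.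

Now the barriers themselves, in the same order: with the saddle point and the minima on both sides kept as optimised at B3LYP-D3(BJ)/def2-SVP, the barrier in electronic energy above the separated molecules in the gas phase comes to 17.0 kcal/mol at B3LYP-D3(BJ)/def2-SVP, 28.0 kcal/mol at B3LYP/6-31G(d), 20.8 kcal/mol at B3LYP-D3(BJ)/def2-TZVP, 18.0 kcal/mol at PBE0-D3(BJ)/def2-TZVP and 22.2 kcal/mol at ωB97X-D/6-311+G(d,p).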